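`COC(=O)C[N+:5]([BH-:7](C)C)=[CH2:1]>>COC(=O)C[N:5]([B:7](C)C)[CH3:1]`

`C[BH-:7](C)[N+:5](c1cccc(Cl)c1)=[CH2:1]>>C[B:7](C)[N:5](c1cccc(Cl)c1)[CH3:1]`

The two reactions drawn here belong to one class: read from left to right, each is a hydride shift from boron to carbon in the Lewis adduct of a borane and an imine.

The (methoxycarbonyl)methyl member and the 3-chlorophenyl member share one reacting core. Each starts from a small adduct: a boron, B7, carrying two methyl groups and the hydride H7, is bonded to the nitrogen N5 of an imine whose other end is a bare methylene carbon, C1. As drawn, N5 has a formal plus charge and B7 a formal minus charge. In both reactions H7 passes from boron to carbon: the H7-C1 bond forms, the B7-H7 bond breaks, and C1-N5 drops to a single bond. B7 and N5 stay bonded.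

The one change from member to member is the third group on N5. In the (methoxycarbonyl)methyl member it is a methylene carbon carrying a methyl ester. In the 3-chlorophenyl member it is a benzene ring, bonded directly to N5, with chlorine at the meta position. This group sits on N5, the atom next to both C1 and B7, and its own bonds stay as drawn. Each product is a neutral molecule with no formal charges: C1 is now a methyl group on N5, and B7 has three bonds, to its two methyl groups and to N5.

A barrier means, for both members, the height above the reactant at its lowest located minimum; the level B3LYP-D3(BJ)/def2-SVP and the gas phase apply to every barrier here; the geometries come from B3LYP-D3(BJ)/def2-SVP for both kinds of energy, the harmonic frequencies from the same level; at 1.0 kcal/mol or less a gap counts as too close to call; 298.15 K and 1 atm, ideal gas, are the conditions of the free energies.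

The (methoxycarbonyl)methyl member comes to a barrier of 27.3 kcal/mol in electronic energy, the 3-chlorophenyl member to one of 24.6 kcal/mol: the 3-chlorophenyl member has the lower barrier, by 2.7 kcal/mol.

For the (methoxycarbonyl)methyl member the barrier in free energy is 25.8 kcal/mol, for the 3-chlorophenyl member it is 22.5 kcal/mol: the two lie 3.3 kcal/mol apart, and the 3-chlorophenyl member has the lower barrier.

From electronic energy to free energy the (methoxycarbonyl)methyl member's barrier moves by -1.5 kcal/mol and the 3-chlorophenyl member's by -2.1 kcal/mol; the gap, the 3-chlorophenyl member's barrier less the (methoxycarbonyl)methyl member's, goes from -2.7 kcal/mol to -3.3 kcal/mol: a move of 0.6 kcal/mol.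

Across 130 counted pairs of 95 reactions in this class, a single barrier moves by a median of 0.8 kcal/mol, the gap of a pair by a median of 0.6 kcal/mol, signs left aside; eight of ten gaps stay within 1.3 kcal/mol; among the 83 pairs with a called gap in electronic energy the order is the same in free energy for 74, the other way round for none and too close to call for 9; this pair is among those counted.

Should a further pair of this class come up, the estimate of the gap in free energy is the gap in electronic energy, to within 1.3 kcal/mol in eight cases of ten; the barriers themselves move somewhat further: 0.8 kcal/mol in the median against 0.6 kcal/mol, less than twice as far; these numbers are on the change of the kind of energy alone, not on how true the harmonic treatment is.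

For this pair the gap's move is 0.6 kcal/mol: within the 1.3 kcal/mol that covers eight cases of ten; and the order stands: the lower barrier is the 3-chlorophenyl member's in electronic energy and in free energy.

How often such an estimate holds was counted on some computed cases of the class; for further cases it may hold less often.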